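Look at the two molecules before anything else. The dipole `[CH:9]#[N+:1][NH-:8]` carries only a hydrogen on C9 and a hydrogen on N8, with N1 between them. The alkene `CO/[CH:2]=[CH:3]\C` bears a methoxy group on C2 and a methyl group on C3, both on the same side of the double bond. What has to happen? C9-C3 forms and N8-C2 forms, and a ring closes, giving `CO[C@H]1NN=C[C@H]1C`. At the transition state the reacting atoms form a ring of five atoms.

How high would you put the climb from the drawings alone? The forecaster reasoned that the methoxy group should feed electron density into the alkene and so ease the approach to the dipole. It reasoned that a dipole with only hydrogens on its ends should be very reactive. The forecaster thought that carrying two substituents into the ring on one side would cost something. As for the energy released, the forecaster argued that only pi bonds would be traded for sigma bonds, so the step should run strongly toward the product.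

Now you need a convention: energies are given in electronic energy at ωB97M-V/def2-TZVP//B3LYP-D3(BJ)/def2-SVP in the gas phase, unless something else is named, and a barrier is counted from the separated molecules. For this saddle point the calculation gives a barrier of 7.4 kcal/mol in electronic energy above the separated molecules at ωB97M-V/def2-TZVP//B3LYP-D3(BJ)/def2-SVP in the gas phase. On the height of the climb, the blind forecast of 10.0 kcal/mol for the barrier in electronic energy above the separated molecules at ωB97M-V/def2-TZVP//B3LYP-D3(BJ)/def2-SVP in the gas phase lies 2.6 kcal/mol over the calculated value. The ring closure comes with a reaction energy in electronic energy between the separate, relaxed molecules of the two sides at ωB97M-V/def2-TZVP//B3LYP-D3(BJ)/def2-SVP in the gas phase that comes to -69.9 kcal/mol. The blind forecast of -50.0 kcal/mol for the reaction energy in electronic energy between the separate, relaxed molecules of the two sides at ωB97M-V/def2-TZVP//B3LYP-D3(BJ)/def2-SVP in the gas phase lies 19.9 kcal/mol over the calculated value.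

Is that one number the barrier? It is one of several. Step through the kinds of energy. To begin, going from electronic energy to electronic energy with zero-point energy at B3LYP-D3(BJ)/def2-SVP in the gas phase raises the barrier, counted from the separated molecules, by 1.7 kcal/mol. The enthalpy of activation is the enthalpy of the transition state minus that of the starting point, thermal energy included. At that stage, going from electronic energy to enthalpy at B3LYP-D3(BJ)/def2-SVP in the gas phase moves the barrier, counted from the separated molecules, by 0.9 kcal/mol, which counts as about the same. With free energy you read a barrier of 21.0 kcal/mol in free energy (low modes after Grimme, 1 atm) above the separated molecules at ωB97M-V/def2-TZVP//B3LYP-D3(BJ)/def2-SVP in the gas phase. Change the standard state and you find a barrier of 19.1 kcal/mol in free energy (low modes after Grimme, 1 M) above the separated molecules at ωB97M-V/def2-TZVP//B3LYP-D3(BJ)/def2-SVP in the gas phase.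

From where else can you count? From the complex that the two partners form, and then the same saddle point shows a barrier of 12.0 kcal/mol in electronic energy above the complex of the two partners at ωB97M-V/def2-TZVP//B3LYP-D3(BJ)/def2-SVP in the gas phase.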